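What does the step `C[C@H](CO[CH3:5])[CH:9]=[O:7]>>C[C@@H]1CO[CH2:5][C@@H:9]1[OH:7]` do to its reacting atoms, and what barrier does it carry? In the reactant `[CH3:5]OC[C@@H](C)[CH:9]=[O:7]`, C9 is an aldehyde carbon: it is doubly bonded to O7 and bears one hydrogen and a branched carbon. That branched carbon holds a methyl group and a methylene group, and the methylene group is joined to the ether oxygen. On the other side of that oxygen stands C5, the carbon of a methoxy group, with three hydrogens, one of them H5. C5 and C9 belong to one chain, with three atoms between them: the ether oxygen, the methylene carbon and the branched carbon. A class means here the same pattern of bonds that form, break or change their order, between the same elements; its members are steps of two public data sets, computed anew. Here two bonds form, one breaks and one changes its order. The C5-H5 bond breaks, and H5 is bound to the carbonyl oxygen in the new O7-H5 bond. The new C5-C9 bond links the two ends of the chain. C9-O7 drops to a single bond. Both sides are neutral, and the step is the isomerisation of a single molecule, with every atom of the reactant present in the product. The product `C[C@@H]1CO[CH2:5][C@@H:9]1[OH:7]` is new in its five-membered ring, which holds one oxygen and four carbons. In that ring C5 bears two hydrogens, and C9 bears its own hydrogen and a hydroxyl group made of O7 and the former H5. The methyl group stays on the branched carbon, next to C9. At the saddle point the reacting atoms C5, H5, O7 and C9 form a ring of four atoms. The geometries come from B3LYP-D3(BJ)/def2-SVP; the barriers, electronic energies in the gas phase, count from the minimum at the reactant end of the path. This step's barrier reads 78.0 kcal/mol at B3LYP/def2-SVP and 77.3 kcal/mol at B3LYP-D3(BJ)/def2-SVP, a move by -0.7 kcal/mol. For that change the class's median is -0.5 kcal/mol over 95 steps computed alike; eight of ten lie between -1.4 kcal/mol and 0.0 kcal/mol; this step lies inside that span. The class's median move, -0.5 kcal/mol, is small: what counts on a next step of this class computed alike is the allowance: the barrier at B3LYP/def2-SVP with the median added came within 0.9 kcal/mol of the barrier at B3LYP-D3(BJ)/def2-SVP in eight of ten or more of these steps. For this step too the sum came within the allowance: 77.5 kcal/mol, 0.2 kcal/mol from its barrier at B3LYP-D3(BJ)/def2-SVP; without the median added the miss is 0.7 kcal/mol; this step is one of the 95 steps counted.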